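Let us put the drawing on the board and read it slowly: `COC[N:7]=[N+:4]=[N-:6].FC(F)(F)OC[C:2]#[CH:8]>>COC[n:7]1[n:4][n:6][cH:8][c:2]1COC(F)(F)F`. On the left we have an azide, with N7 carrying a methoxymethyl group, N4 in the middle and N6 at the open end. Beside it stands a terminal alkyne, with a hydrogen on C8 and a trifluoromethoxymethyl arm on C2. Two bonds form, N7-C2 and N6-C8. The product is drawn with a five-membered ring. In that ring the group on N7 and the arm on C2 stand on neighbouring atoms.

Now we make our one change. The second azide is `[N-:6]=[N+:4]=[N:7]c1c(F)c(F)c(F)c(F)c1F`, with a pentafluorophenyl group where the methoxymethyl group stood, and the alkyne stays as it is. The change sits directly on N7, an atom that takes on a new bond.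

Before any number, let us hear a forecast made from the structures alone. The forecaster reasoned that the reaction would depend mostly on how low the empty orbital of the azide would lie and how easily the azide would bend into the transition-state geometry. The forecaster expected the aryl ring and its five fluorines to pull that orbital down. It expected the conjugated azide to bend more cheaply than the alkyl one. The forecaster thought that the ortho fluorines would press against the arm on C2. It concluded that the electronic advantage would outweigh this push and that part of it would remain for the pentafluorophenyl member.

What follows is electronic energy at ωB97M-V/def2-TZVP on geometries from B3LYP-D3(BJ)/def2-SVP in the gas phase, with each barrier counted from the separated molecules, wherever nothing else is named. The blind forecast that the pentafluorophenyl member would have the lower barrier holds: the barrier in electronic energy above the separated molecules at ωB97M-V/def2-TZVP//B3LYP-D3(BJ)/def2-SVP in the gas phase for the methoxymethyl member, 16.7 kcal/mol, is higher than that for the pentafluorophenyl member, 14.1 kcal/mol. As for the size of the effect, the blind forecast of 2.0 kcal/mol for the gap by which the pentafluorophenyl member would lie below the other, both barriers taken in electronic energy above the separated molecules at ωB97M-V/def2-TZVP//B3LYP-D3(BJ)/def2-SVP in the gas phase, came out 0.6 kcal/mol too small, which counts as a hit. In the calculation, the barrier in electronic energy above the separated molecules at ωB97M-V/def2-TZVP//B3LYP-D3(BJ)/def2-SVP in the gas phase of the pentafluorophenyl member lies 2.6 kcal/mol below that of the methoxymethyl member.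

We turn to the two transition states and ask about N7-C2, the bond at the atom that carries the new group. N7-C2 at the transition state of the methoxymethyl member, 2.20 Å, is shorter than that bond at the transition state of the pentafluorophenyl member, 2.24 Å. At the open end of the azide, N6-C8 at the transition state of the methoxymethyl member, 2.13 Å, is longer than that bond at the transition state of the pentafluorophenyl member, 2.09 Å.

How far have these bonds come? By bond order is meant the Wiberg bond order in the IAO basis, at B3LYP-D3(BJ)/def2-SVP. The mean share of their change in bond order that the two forming bonds have made at the transition state of the methoxymethyl member, 23%, and that at the transition state of the pentafluorophenyl member, 23%, are about the same. Within the methoxymethyl member, N6-C8 and N7-C2 are about equally far along at the transition state of the methoxymethyl member. Placing both saddle points on the path, the transition state is early in both members.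

We can also ask how evenly the two bonds change, and here the synchronicity at the transition state of the pentafluorophenyl member, 0.89, is smaller than that at the transition state of the methoxymethyl member, 0.95. Now we go to the end of the step, with the ring closed, where the reaction energy in electronic energy between the separate, relaxed molecules of the two sides at ωB97M-V/def2-TZVP//B3LYP-D3(BJ)/def2-SVP in the gas phase for the methoxymethyl member, -77.4 kcal/mol, is lower than that for the pentafluorophenyl member, -73.9 kcal/mol. We close with a second pair of barriers, where the barrier in electronic energy above the separated molecules at B3LYP-D3(BJ)/def2-SVP in the gas phase for the pentafluorophenyl member, 7.4 kcal/mol, is lower than that for the methoxymethyl member, 9.5 kcal/mol.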